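At the reactant end of the path stands `C=CCOc1cccc(CC)c1`, with labels `CC[c:13]1[cH:6][cH:5][cH:4][c:8]([O:11][CH2:1][CH:9]=[CH2:7])[cH:3]1`. A six-membered carbon ring carries an ethyl group on C13 and an allyloxy group on C8. C3 is the ring carbon between these two positions, and it bears a hydrogen. The oxygen O11 is joined to the methylene carbon C1, C1 to C9, and C9 by a double bond to the terminal carbon C7. The product is `C=CC[C@@H]1C(=O)C=CC=C1CC`, with labels `CC[C:13]1=[CH:6][CH:5]=[CH:4][C:8](=[O:11])[C@H:3]1[CH2:7][CH:9]=[CH2:1]`. In it the allyl chain hangs on C3 through C7, and O11 has become the oxygen of a carbonyl group on C8.

Comparing the two drawings gives the list of changes. C3-C7 forms. O11-C1 breaks. C8-O11 rises to a double bond, and so does C1-C9, while C9-C7 drops to a single bond. The six atoms C3, C8, O11, C1, C9 and C7 make up the ring of the transition state, which has the chair shape. The remaining ring carbons C4, C5, C6 and C13 lie outside that ring, and the product is drawn with double bonds at C4-C5 and C6-C13 and with C3 as a tetrahedral carbon holding four single bonds.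

Three questions are open. Do the breaking bond and the forming bond change as a pair, or one and then the other? Where on the path does the transition state lie? How high is the barrier?

Two conventions are needed to follow the path: the bond orders are of Wiberg's kind, in the IAO basis, and unless something else is named, an energy here is an electronic energy at B3LYP-D3(BJ)/def2-SVP in the gas phase, and a barrier is counted from the minimum at the reactant end of the path.

The thing to look at on the way up is the pair of distances at the two ends of the allyl chain, from oxygen to C1 and from C7 to the ring carbon. In the calculation, at 25% of the stretch of the path in which the bonds change the electronic energy at B3LYP-D3(BJ)/def2-SVP in the gas phase is 24.9 kcal/mol above the minimum at the reactant end of the path, with C3-C7 at 2.46 Å (bond order 0.12), O11-C1 at 1.76 Å (0.68).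

The next matter is the place of the energy maximum. On the computed path, the transition state lies at 54% of the stretch of the path in which the bonds change. The climb to it comes out as a 33.2 kcal/mol barrier in electronic energy above the minimum at the reactant end of the path at B3LYP-D3(BJ)/def2-SVP in the gas phase. A single-point energy on the same geometries yields a 38.9 kcal/mol barrier in electronic energy above the minimum at the reactant end of the path at ωB97M-V/def2-TZVP//B3LYP-D3(BJ)/def2-SVP in the gas phase.

Beyond the maximum the same two distances are worth a second look, now on the product side, where the allyl chain is passing from the oxygen to the ring. There, at 77% of the stretch of the path in which the bonds change the electronic energy at B3LYP-D3(BJ)/def2-SVP in the gas phase is 27.9 kcal/mol above the minimum at the reactant end of the path, with C3-C7 at 1.92 Å (bond order 0.67), O11-C1 at 2.33 Å (0.11).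

What remains is the question of sequence, and each bond can be asked where it passes the midpoint of its own change. For the bond to oxygen, O11-C1 reaches half of its change at 40% of the stretch of the path in which the bonds change. For the new carbon-carbon bond, C3-C7 reaches half of its change at 61% of that stretch. The optimised path has a single verdict on the sequence: along the path O11-C1 changes before C3-C7.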